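In `[CH2:5]=[CH:9]C`, C9 carries a methyl group and C5 is the methylene end of the double bond. In `CN(N)[CH:1](O)[OH:6]`, C1 carries the hydrogen H1, a hydroxyl group, another hydroxyl group made up of O6 and H6, and a nitrogen that bears a methyl group and an amino group.

What must change to get from these two molecules to `CN(N)[C:1](=[O:6])O` and `C[CH2:9][CH3:5]`? H1 passes from C1 to C9, and H6 passes from O6 to C5. C9-H1 forms and H1-C1 breaks; C5-H6 forms and H6-O6 breaks. In the same step, C1-O6 rises to a double bond and C9-C5 drops to a single bond.

Where was the path's highest point located? The saddle point and the minima on both sides were optimised at B3LYP-D3(BJ)/def2-SVP in the gas phase. At the saddle point the reacting atoms C1, H1, C9, C5, H6 and O6 form a ring of six atoms. Every other level in this account is a single point on those geometries.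

How high is the saddle point at the level of its own geometry? What follows is electronic energy at B3LYP-D3(BJ)/def2-SVP in the gas phase wherever nothing else is named, with each barrier counted from the separated molecules. The calculation finds a 31.8 kcal/mol barrier in electronic energy above the separated molecules at B3LYP-D3(BJ)/def2-SVP in the gas phase.

What barrier do the single points give on the same geometries? Taking one functional after another, the calculation arrives at a 37.4 kcal/mol barrier in electronic energy above the separated molecules at B3LYP/def2-SVP//B3LYP-D3(BJ)/def2-SVP in the gas phase. The next single point yields a 42.4 kcal/mol barrier in electronic energy above the separated molecules at M06-2X/def2-TZVP//B3LYP-D3(BJ)/def2-SVP in the gas phase. The third stands at a 41.5 kcal/mol barrier in electronic energy above the separated molecules at ωB97M-V/def2-TZVP//B3LYP-D3(BJ)/def2-SVP in the gas phase.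

What about the two sides of the step, the reactants set against the products? The level of the geometry gives a reaction energy in electronic energy between the separate, relaxed molecules of the two sides at B3LYP-D3(BJ)/def2-SVP in the gas phase that comes to -40.0 kcal/mol. The single points, in the same order, give a reaction energy in electronic energy between the separate, relaxed molecules of the two sides at B3LYP/def2-SVP//B3LYP-D3(BJ)/def2-SVP in the gas phase that comes to -40.6 kcal/mol. Next stands a reaction energy in electronic energy between the separate, relaxed molecules of the two sides at M06-2X/def2-TZVP//B3LYP-D3(BJ)/def2-SVP in the gas phase that comes to -34.4 kcal/mol. The third single point has a reaction energy in electronic energy between the separate, relaxed molecules of the two sides at ωB97M-V/def2-TZVP//B3LYP-D3(BJ)/def2-SVP in the gas phase that comes to -35.7 kcal/mol.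

How far does each barrier lie from the one at the level of the geometry? In electronic energy in the gas phase, the change from B3LYP-D3(BJ)/def2-SVP to B3LYP/def2-SVP//B3LYP-D3(BJ)/def2-SVP raises the barrier, counted from the separated molecules, by 5.6 kcal/mol. Next in the same order, in electronic energy in the gas phase, the change from B3LYP-D3(BJ)/def2-SVP to M06-2X/def2-TZVP//B3LYP-D3(BJ)/def2-SVP raises the barrier, counted from the separated molecules, by 10.6 kcal/mol. Lastly, in electronic energy in the gas phase, the change from B3LYP-D3(BJ)/def2-SVP to ωB97M-V/def2-TZVP//B3LYP-D3(BJ)/def2-SVP raises the barrier, counted from the separated molecules, by 9.7 kcal/mol.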